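Take nothing here on trust, and begin with what is drawn: `C/[C:3](O)=[CH:8]\C[CH:1](N)[NH:6]C>>C[C:3](O)([CH:8]1C[CH:1]1N)[NH:6]C`. On the left, C3 carries a hydroxyl group and a methyl group and is double-bonded to C8. C8 holds one hydrogen and is joined through a methylene group to C1. C1 carries two nitrogens, an amino group and N6, and N6 in turn bears a hydrogen and a methyl group. On the right, N6 stands on C3, which now has four single bonds: to its methyl group, its hydroxyl group, N6 and C8. C1 has kept its amino group, and C8, the methylene carbon and C1 make up a ring of three atoms.

Check the drawing one bond at a time. C1-C8 forms. N6-C3 forms. C1-N6 breaks. C3-C8 drops to a single bond. So N6 has changed carbons, passing from C1 to C3, and C1 has taken C8 as its new partner. The methyl group and the hydroxyl group on C3 and the amino group on C1 keep their places as drawn. At the transition state the reacting atoms form a ring of four atoms: C1, C8, C3 and N6.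

Two terms must be pinned down before any figure is allowed in. Unless something else is named, an energy here is an electronic energy at B3LYP-D3(BJ)/def2-SVP in the gas phase, and a barrier is counted from the minimum at the reactant end of the path. Also, by bond order is meant the Wiberg bond order in the IAO basis.

Do the bonds change together or one after the other? Along the path C1-N6 lags behind N6-C3, and along the path C1-N6 changes before C1-C8.

Where does the transition state lie on this path? The transition state comes at 49% of the stretch of the path in which the bonds change, and judged by how far the bond changes have come, the transition state is central.

How high is that pass? The climb comes out as a barrier of 69.3 kcal/mol in electronic energy above the minimum at the reactant end of the path at B3LYP-D3(BJ)/def2-SVP in the gas phase. Beside it stands a barrier of 70.1 kcal/mol in electronic energy above the minimum at the reactant end of the path at ωB97M-V/def2-TZVP//B3LYP-D3(BJ)/def2-SVP in the gas phase.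

Next, N6 itself, caught between C1 and C3: how firmly does it hold to each carbon at that height? 49% into the stretch of the path in which the bonds change, the electronic energy at B3LYP-D3(BJ)/def2-SVP in the gas phase stands at 69.3 kcal/mol above the minimum at the reactant end of the path; C1-C8 is 2.48 Å long (bond order 0.16), N6-C3 is 1.51 Å long (0.89), C1-N6 is 2.22 Å long (0.31).

Now C1-C8, the new bond: what is there to show for it at the close of the stretch? 100% into that stretch the energy stands at 35.9 kcal/mol; C1-C8 is 1.72 Å long (bond order 0.83), N6-C3 is 1.45 Å long (1.00), C1-N6 is 2.61 Å long (0.02).

Careful: the point at 100% of that stretch is not the path's end: its energy stands 22.0 kcal/mol above the minimum at the product end of the path. The calculation gives a 13.9 kcal/mol reaction energy in electronic energy between the minima at the two ends of the path at B3LYP-D3(BJ)/def2-SVP in the gas phase.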